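`C[O:1][C:9][CH2:7]c1c(F)c(F)c(F)c(F)c1F`

The bond to be made is H7-C9 and the bond to be broken is H7-C7, in the reaction `C[O:1][C:9][CH2:7]c1c(F)c(F)c(F)c(F)c1F>>C[O:1]/[CH:9]=[CH:7]\c1c(F)c(F)c(F)c(F)c1F`. The step drawn here, read from left to right, is a 1,2-shift of hydrogen in a singlet carbene.

Read from the left, the structure has C9 bonded to just two neighbours, the oxygen O1 of the methoxy group and the carbon C7, and C9 holds no hydrogen. C7 is a methylene carbon: it bears H7, a second hydrogen, and a benzene ring that carries five fluorine atoms. On the right, the former H7 stands on C9, C7 bears the second hydrogen and the ring, and C7-C9 rises to a double bond. The bond O1-C9 is drawn single on both sides. The methoxy group stays on C9 in the drawing and the ring stays on C7, so H7 is the one atom that changes its partner. The two carbons between which H7 passes are directly bonded to each other.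

What the drawing leaves open is how high the path climbs between these two structures, where the transition state lies along it, and how H7 stands between C7 and C9 at that point. These are matters for the calculation.

The level is B3LYP-D3(BJ)/def2-SVP in the gas phase, the energies are given in electronic energy and a barrier is counted from the minimum at the reactant end of the path, unless something else is named. Bond orders are Wiberg bond orders in the IAO basis. The path has a single stage.

The atoms to look at are H7, C7 and C9, and in the calculation the point at 7% of the stretch of the path in which the bonds change has an electronic energy at B3LYP-D3(BJ)/def2-SVP in the gas phase of 6.2 kcal/mol above the minimum at the reactant end of the path, with 1.78 Å for H7-C9 (bond order 0.07), 1.13 Å for H7-C7 (0.83).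

Where does the transition state lie? The transition state lies at 55% of the stretch of the path in which the bonds change.

How high is the barrier to moving H7 from C7 to C9? The climb comes out as a 24.2 kcal/mol barrier at B3LYP-D3(BJ)/def2-SVP in the gas phase, in electronic energy, above the minimum at the reactant end of the path, and beside it stands a 26.3 kcal/mol barrier at ωB97M-V/def2-TZVP//B3LYP-D3(BJ)/def2-SVP in the gas phase, in electronic energy, above the minimum at the reactant end of the path.

Is that transition state early, central or late? Early or late is judged here by the bond orders: on average the two forming and breaking bonds have come 51% of their way at the transition state (early under 40%, late over 60%), which makes it central; the place on the way, in per cent of the stretch, is a second measure.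

What lengths and bond orders do H7-C9 and H7-C7 have there? The point at 55% of the stretch of the path in which the bonds change has an electronic energy at B3LYP-D3(BJ)/def2-SVP in the gas phase of 24.2 kcal/mol above the minimum at the reactant end of the path, with 1.31 Å for H7-C9 (bond order 0.47), 1.36 Å for H7-C7 (0.42).

From the point at 55% of that stretch the energy has 67.1 kcal/mol yet to fall to the minimum at the product end of the path. The computed step carries a -42.9 kcal/mol reaction energy at B3LYP-D3(BJ)/def2-SVP in the gas phase, in electronic energy, between the minima at the two ends of the path.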